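Take the reaction as drawn: `[c:2]12[CH2:7]SC(=Nc2cccc1)/N=C(\C)N(C)C.c1cccc2c1C([N:5](C2=O)[O:8])=O>>S1C(=Nc2cccc[c:2]2[CH:7]1)/N=C(\C)N(C)C.c12c(cccc1)C(=O)[N:5](C2=O)[OH:8]`. The substrate has a six-membered ring fused to a benzene ring, with one sulfur and one nitrogen in that ring. The ring carbon between these two heteroatoms carries a further nitrogen, and that nitrogen is doubly bonded to a carbon bearing a methyl group and a dimethylamino group. Now look at the reacting atoms. C7 is a ring methylene carbon: it bears H7 and a second hydrogen, and it is bonded to the ring sulfur and to C2, a carbon of the benzene ring. In the phthalimide oxyl, O8 carries the unpaired electron and sits on N5, and N5 stands between two carbonyl groups. What do you see on the right of the arrow? C7 carries one hydrogen and an unpaired electron, and O8 carries the former H7. So H7-O8 forms and C7-H7 breaks.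

The reaction is a hydrogen atom transfer to the phthalimide N-oxyl radical.

That leaves you with some open questions. How long are these two bonds at the saddle point? Do the neighbouring bonds, C2-C7 and N5-O8, change length as well? How high does the barrier lie, and where do the products lie?

Take the breaking bond: you find C7-H7 at 1.09 Å at the reactant end and a C7-H7 distance of 1.26 Å in the transition structure. The forming bond shows H7-O8 at 1.32 Å in the transition state and an H7-O8 distance of 0.98 Å at the path's product end. What about the neighbour on the carbon side? The optimised structures have a C2-C7 separation of 1.50 Å at the start of the path, a C2-C7 distance of 1.46 Å in the transition state and a C2-C7 distance of 1.40 Å in the path's last minimum. On the oxygen side you read an N5-O8 distance of 1.25 Å at the path's reactant end, an N5-O8 distance of 1.31 Å at the saddle point and an N5-O8 distance of 1.36 Å at the product end of the path.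

Now to the energies: gas-phase electronic energy is meant, measured from the complex of both partners. Behind structures and energies stands OrbMol v2, which is a neural network potential. The potential imitates ωB97M-V/def2-TZVPD. Electronic energies were corrected by a small network trained on related steps at the potential's target DFT level. What is the barrier, then? The calculation puts a 16.4 kcal/mol barrier on this step. And the products? The step comes with a -2.3 kcal/mol reaction energy between the path's two minima, with the products together as one complex. The start is one located arrangement of the partners, in one conformer, which need not be the lowest. Zero-point energy is left out of the electronic energies, and a hydrogen moves in this step.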